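`COC[C:2]1=[CH:6][CH2:1][N:7]=[N:4][C@H:3]1c1ccccc1`

C1-N7 and C3-N4 are the two bonds that break, and no bond has to be made, in this step: `COC[C:2]1=[CH:6][CH2:1][N:7]=[N:4][C@H:3]1c1ccccc1>>COC/[C:2]([CH:6]=[CH2:1])=[CH:3]\c1ccccc1.[N:7]#[N:4]`.

As drawn, from left to right, this step is a retro-Diels-Alder loss of dinitrogen from a 3,6-dihydropyridazine to a diene.

What is the starting molecule? `COC[C:2]1=[CH:6][CH2:1][N:7]=[N:4][C@H:3]1c1ccccc1` is a six-membered ring of four carbons and two nitrogens, with C2, C6, C1, N7, N4 and C3 in that order around it. Its two drawn double bonds in the ring are C6-C2 and N4-N7.

What sits on the ring atoms? C2 carries a methoxymethyl group and no hydrogen. C6 carries one hydrogen and C1 carries two. C3 carries one hydrogen and a phenyl group, and it is the stereocentre of the molecule as drawn. N4 and N7 carry nothing beyond their ring bonds.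

Which bonds are lost? C1-N7 breaks and C3-N4 breaks. These are the two single bonds that tie the nitrogen pair to the carbons of the ring, and with both gone the ring is open. N4 and N7 are then bonded to each other alone, and N4-N7 rises to a triple bond in `N#N`.

Which atoms are newly joined? None are: the four bonds that remain among the reacting atoms, C1-C6, C2-C3, C6-C2 and N4-N7, all exist in the ring already and change in order alone.

What becomes of the four ring carbons? C1-C6 rises to a double bond, C2-C3 rises to a double bond, and C6-C2 drops to a single bond. The new molecule is the open-chain diene `[CH2:1]=[CH:6]/[C:2](=[CH:3]/c1ccccc1)COC`. C1 is now its methylene end, and C3, with the phenyl group and one hydrogen, is its other end.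

In this class one molecule passes through the saddle point; level, geometries and harmonic frequencies: B3LYP-D3(BJ)/def2-SVP; an ideal gas, 298.15 K, 1 atm; barriers count from the reactant at its lowest located minimum. A Gibbs free energy of activation adds to the electronic barrier the changes in zero-point energy, thermal enthalpy and, times minus the temperature, entropy. In electronic energy 7.7 kcal/mol, in free energy 7.2 kcal/mol: this reaction's correction comes to -0.5 kcal/mol. 337 reactions of the class are counted: their median correction is -1.9 kcal/mol, and four of five run from -2.3 kcal/mol to -1.3 kcal/mol; here it lies over that range. What to try on a further reaction of the class: take off 1.9 kcal/mol, allow a margin of 0.6 kcal/mol; at least four cases in five stayed inside that. 7.7 kcal/mol less 1.9 kcal/mol leaves 5.8 kcal/mol; computed: 7.2 kcal/mol; the gap, 1.4 kcal/mol, lies outside the margin.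

How often such an estimate holds was counted on some computed cases of the class; for further cases it may hold less often.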